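How does this sulfine add to the alkyne, and do its two new bonds form at once?

Let us begin with the bonds that have to be made and broken, and for those we need the labelled reaction: `COC/[C:2](C)=[S+:9]/[O-:4].CC(=O)[C:5]#[CH:8]>>COC[C@@:2]1(C)[S:9][O:4][C:5](C(C)=O)=[CH:8]1`. Two bonds form, C2-C8 and O4-C5. C2-S9 drops to a single bond, and C8-C5 drops to a double bond. Now read the partners, one at a time. In the sulfine, C2 carries a methyl group and a methoxymethyl group and is double-bonded to S9. S9 bears the positive formal charge, and O4, attached to S9, bears the negative one. In the alkyne, C8 is the end carbon with its hydrogen, and C5 carries the acetyl group. Follow the labels across the arrow: C2 ends up joined to the hydrogen-bearing carbon, and O4 ends up joined to the carbon with the acetyl group. The drawn product holds a five-membered ring of C2, S9, O4, C5 and C8.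

As drawn, from left to right, this step is a 1,3-dipolar cycloaddition of a sulfine (a thiocarbonyl oxide) to an alkyne.

That leaves several things open. Where on the path does the transition state lie? How high is it? Do C2-C8 and O4-C5 change together, or one after the other?

We need two conventions for the answers. Energies are given in electronic energy at B3LYP-D3(BJ)/def2-SVP in the gas phase, unless something else is named, and a barrier is counted from the complex of the two partners. Bond orders are Wiberg bond orders in the IAO basis and charges are IAO charges.

Now to the path itself. Look at where C2 stands from C8, and O4 from C5. 1% into the stretch of the path in which the bonds change, the electronic energy at B3LYP-D3(BJ)/def2-SVP in the gas phase stands at 11.6 kcal/mol above the complex of the two partners; C2-C8 is 2.59 Å long (bond order 0.07), O4-C5 is 2.65 Å long (0.04).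

Next, find the top of the climb. Where does it stand? The transition state comes at 33% of the stretch of the path in which the bonds change, and judged by how far the bond changes have come, the transition state is early. Look at the same two pairs of atoms at that top. 33% into the stretch of the path in which the bonds change, the electronic energy at B3LYP-D3(BJ)/def2-SVP in the gas phase stands at 19.5 kcal/mol above the complex of the two partners; C2-C8 is 2.09 Å long (bond order 0.40), O4-C5 is 2.36 Å long (0.21).

How high is that saddle point? The calculation gives a 19.5 kcal/mol barrier in electronic energy above the complex of the two partners at B3LYP-D3(BJ)/def2-SVP in the gas phase. Beside it stands a 26.2 kcal/mol barrier in electronic energy above the complex of the two partners at ωB97M-V/def2-TZVP//B3LYP-D3(BJ)/def2-SVP in the gas phase.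

Now for your question about the two new bonds. Does the path pause anywhere on the way? The path runs in one stage. And what is the sequence within it? Along the path O4-C5 lags behind C2-C8. Where does each new bond reach its midpoint? C2-C8 is half changed at 38% of the stretch of the path in which the bonds change. O4-C5 is half changed at 63% of that stretch.

Let us walk on toward the product end. Look once more at the two new bonds, which close the ring. 98% into the stretch of the path in which the bonds change, the electronic energy at B3LYP-D3(BJ)/def2-SVP in the gas phase stands at 33.1 kcal/mol below the complex of the two partners; C2-C8 is 1.55 Å long (bond order 0.97), O4-C5 is 1.43 Å long (0.98). The point at 98% of that stretch is not the path's end: its energy stands 20.2 kcal/mol above the minimum at the product end of the path. For the step, the calculation gives a -53.3 kcal/mol reaction energy in electronic energy between the minima at the two ends of the path at B3LYP-D3(BJ)/def2-SVP in the gas phase. Oxidised sulfur needs a larger basis than def2-SVP. On the same geometries the more reliable ωB97M-V/def2-TZVP gives this step a reaction energy of -45.5 kcal/mol.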